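What sits on the reacting atoms of `CCO/[CH:7]=[CH:1]\[O:8][CH2:9]/[CH:2]=[CH:6]/C`? C7 carries an ethoxy group, C6 a methyl group. O8 links the vinyl carbon C1 to the methylene carbon C9.

Which bonds must change to reach `CCO[C@@H:7]([C@H:6](C)[CH:2]=[CH2:9])[CH:1]=[O:8]`? C7-C6 forms and O8-C9 breaks. C1-O8 rises to a double bond, the aldehyde, and C9-C2 rises to a double bond. C7-C1 drops to a single bond, and C2-C6 drops to a single bond. The reacting atoms form a ring of six atoms at the transition state, and its shape is a boat.

What would one say from the structures alone? The forecaster reasoned that trading a carbon-oxygen single bond and a carbon-carbon double bond for a carbonyl group and a new carbon-carbon single bond should release energy. It thought that the product aldehyde has less conjugation than the starting ether, which should trim that release somewhat. The forecaster expected the ethoxy group on C7 to ease the climb. The methyl group on C6 was thought to change nothing on balance. The forecaster argued that a boat should cost more than a chair, and it guessed its barrier from a chair estimate with that penalty added.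

How high is the climb? On convention, what follows is electronic energy at ωB97M-V/def2-TZVP on geometries from B3LYP-D3(BJ)/def2-SVP in the gas phase wherever nothing else is named, with each barrier counted from the reactant at its lowest located minimum. The saddle point shows a barrier in electronic energy above the reactant at its lowest located minimum at ωB97M-V/def2-TZVP//B3LYP-D3(BJ)/def2-SVP in the gas phase that comes to 34.1 kcal/mol. The blind forecast of 32.0 kcal/mol for the barrier in electronic energy above the reactant at its lowest located minimum at ωB97M-V/def2-TZVP//B3LYP-D3(BJ)/def2-SVP in the gas phase lies 2.1 kcal/mol under the calculated value. On the energy balance of the two sides: the blind forecast of -18.0 kcal/mol for the reaction energy in electronic energy between the separate, relaxed molecules of the two sides at ωB97M-V/def2-TZVP//B3LYP-D3(BJ)/def2-SVP in the gas phase lies 0.4 kcal/mol under the calculated value and counts as a hit.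

What does the kind of energy do to this number? With vibrations included, going from electronic energy to electronic energy with zero-point energy at B3LYP-D3(BJ)/def2-SVP in the gas phase lowers the barrier, counted from the reactant at its lowest located minimum, by 1.8 kcal/mol. Going from electronic energy to enthalpy at B3LYP-D3(BJ)/def2-SVP in the gas phase lowers the barrier, counted from the reactant at its lowest located minimum, by 2.0 kcal/mol. The free energy of activation is the free energy of the saddle point minus that of the reactant, thermal and entropic terms included. For this system the calculation gives a barrier in free energy (harmonic, 1 atm) above the reactant at its lowest located minimum at ωB97M-V/def2-TZVP//B3LYP-D3(BJ)/def2-SVP in the gas phase that comes to 33.0 kcal/mol. The other treatment of soft vibrations leaves a barrier in free energy (low modes after Grimme, 1 atm) above the reactant at its lowest located minimum at ωB97M-V/def2-TZVP//B3LYP-D3(BJ)/def2-SVP in the gas phase that comes to 32.8 kcal/mol. At the other standard state stands a barrier in free energy (harmonic, 1 M) above the reactant at its lowest located minimum at ωB97M-V/def2-TZVP//B3LYP-D3(BJ)/def2-SVP in the gas phase that comes to 33.0 kcal/mol.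

What do other levels give on the same geometries? Side by side, keeping the structures of the saddle point and of the minima on both sides as B3LYP-D3(BJ)/def2-SVP gave them, the barrier in electronic energy above the reactant at its lowest located minimum in the gas phase is 26.0 kcal/mol at B3LYP-D3(BJ)/def2-SVP, 27.7 kcal/mol at B3LYP/6-31G(d), 25.0 kcal/mol at B3LYP-D3(BJ)/6-31G(d), 24.6 kcal/mol at B3LYP-D3(BJ)/def2-TZVP and 34.1 kcal/mol at ωB97M-V/def2-TZVP.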